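Student: For `C=[C:6](O)[C:2](C)(C)[C-:5]=[NH2+:3]>>C=[C:6](O)[C:5]([NH2:3])=[C:2](C)C`, how far apart do two kinds of calculation put the barrier, and what should I allow for on a next step of this sort?

Tutor: C5-C6 has to be made and C6-C2 has to be broken. A carbon-carbon bond forms, a carbon-carbon bond breaks, a carbon-carbon single bond becomes a double bond and a carbon-nitrogen double bond becomes a single bond: this step and the other members of its class, steps that start from one molecule, taken from a public data set and computed anew, share this pattern of bonds. The class takes in which changing bonds share an atom and leaves out all else in a structure; in size the members go up to 10 non-hydrogen atoms. The reactant is an open chain, running from C6 to C2 to C5 to N3. C6 bears a hydroxyl group and a methylene end on a double bond, and a single bond ties it to C2. C2 is a quaternary carbon: besides C6 and C5 it bears two methyl groups. C5 carries the formal negative charge, bears no hydrogen and is doubly bonded to N3. N3 carries the formal positive charge and two hydrogens. The molecule as a whole is neutral. The unit that moves from C2 to C5 is C6 with its hydroxyl group and methylene end. At the saddle point C2, C5 and C6 form a three-membered ring, and N3 lies outside it. C5-N3 drops to a single bond and C5-C2 rises to a double bond. The product carries no formal charges and is a diene: the C5-C6 bond joins its two double bonds, C5 now bears an amino group, and C2 holds its two methyl groups at the end of the new double bond.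

Counted from the minimum at the reactant end of the path: electronic energies, gas phase, geometries from B3LYP-D3(BJ)/def2-SVP throughout. +4.0 kcal/mol: by so much this step's barrier moves from B3LYP-D3(BJ)/def2-SVP, 34.5 kcal/mol, to ωB97M-V/def2-TZVP, 38.5 kcal/mol. Over 137 steps of the class, computed alike, that change has a median of +3.5 kcal/mol; its middle eight tenths run from +1.8 kcal/mol to +5.4 kcal/mol: this step lies inside that span. Take the barrier at B3LYP-D3(BJ)/def2-SVP of a next step computed alike and add the median of its class; the barrier at ωB97M-V/def2-TZVP should lie within 1.9 kcal/mol of that: in the class itself that held for eight of ten or more of the steps. This step's own two misses: 4.0 kcal/mol with nothing added, 0.5 kcal/mol with the median added (38.0 kcal/mol against 38.5 kcal/mol); the second is within the allowance. The 137 steps counted include this step.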